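In `Fc1ccc([N:5]=[N+:1]=[N-:2])cc1`, N5 carries a para-fluorophenyl ring and is bonded to N1, which is bonded to N2. In `CC(=O)[N:8]=[C:9]=O`, N8 carries an acetyl group and is bonded to C9, which also bears a doubly bonded oxygen. Both molecules go into `CC(=O)[n:8]1[n:2][n:1][n:5](-c2ccc(F)cc2)[c:9]1=O`, a ring of five atoms that holds N8, N2, N1, N5 and C9. Two bonds form, N5-C9 and N2-N8, and C9-N8 and N5-N1 each drop to a single bond. The step drawn here, read from left to right, is a 1,3-dipolar cycloaddition of an organic azide to an isocyanate.

How high is the barrier of this step, and how far does that figure move when the kind of energy or the level of theory is exchanged? Throughout, the level is ωB97M-V/def2-TZVP//B3LYP-D3(BJ)/def2-SVP in the gas phase, the energies are given in electronic energy and a barrier is counted from the separated molecules, unless something else is named. On this footing, the calculation finds a 26.2 kcal/mol barrier above the separated molecules, in electronic energy at ωB97M-V/def2-TZVP//B3LYP-D3(BJ)/def2-SVP in the gas phase.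

The kinds of energy come first. Zero-point energy is the vibrational energy that a molecule keeps even in its lowest quantum state. Including this term, the step has a 26.6 kcal/mol barrier above the separated molecules, in electronic energy with zero-point energy at ωB97M-V/def2-TZVP//B3LYP-D3(BJ)/def2-SVP in the gas phase. For comparison, at B3LYP-D3(BJ)/def2-SVP in the gas phase, electronic energy with zero-point energy in place of electronic energy moves the barrier, counted from the separated molecules, by 0.4 kcal/mol: the two values count as about the same. Enthalpy comes next, with a 26.4 kcal/mol barrier above the separated molecules, in enthalpy at ωB97M-V/def2-TZVP//B3LYP-D3(BJ)/def2-SVP in the gas phase. Again for comparison, at B3LYP-D3(BJ)/def2-SVP in the gas phase, enthalpy in place of electronic energy moves the barrier, counted from the separated molecules, by 0.2 kcal/mol: the two values count as about the same.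

The free energy opens with a 38.6 kcal/mol barrier above the separated molecules, in free energy (harmonic, 1 atm) at ωB97M-V/def2-TZVP//B3LYP-D3(BJ)/def2-SVP in the gas phase. The matching shift is this: at B3LYP-D3(BJ)/def2-SVP in the gas phase, free energy (harmonic, 1 atm) in place of electronic energy raises the barrier, counted from the separated molecules, by 12.4 kcal/mol. The treatment of the low modes leads to a 40.1 kcal/mol barrier above the separated molecules, in free energy (low modes after Grimme, 1 atm) at ωB97M-V/def2-TZVP//B3LYP-D3(BJ)/def2-SVP in the gas phase. In the same comparison, at B3LYP-D3(BJ)/def2-SVP in the gas phase, free energy (low modes after Grimme, 1 atm) in place of electronic energy raises the barrier, counted from the separated molecules, by 13.9 kcal/mol. A change of standard state leads to a 36.7 kcal/mol barrier above the separated molecules, in free energy (harmonic, 1 M) at ωB97M-V/def2-TZVP//B3LYP-D3(BJ)/def2-SVP in the gas phase. The same change, applied with the low modes treated after Grimme, leads to a 38.2 kcal/mol barrier above the separated molecules, in free energy (low modes after Grimme, 1 M) at ωB97M-V/def2-TZVP//B3LYP-D3(BJ)/def2-SVP in the gas phase.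

What remains on the barrier is the level of theory. Here, level after level on the same structures (the saddle point and the minima on both sides, from B3LYP-D3(BJ)/def2-SVP), the barrier in electronic energy above the separated molecules in the gas phase reads 21.2 kcal/mol at B3LYP-D3(BJ)/def2-SVP, 20.8 kcal/mol at B3LYP-D3(BJ)/6-31G(d), 20.9 kcal/mol at PBE0-D3(BJ)/def2-SVP, 25.4 kcal/mol at PBE0-D3(BJ)/def2-TZVP and 26.2 kcal/mol at ωB97M-V/def2-TZVP. Each level can also be set against the level of the geometries. In the first comparison, in electronic energy in the gas phase, the change from B3LYP-D3(BJ)/def2-SVP to B3LYP-D3(BJ)/6-31G(d)//B3LYP-D3(BJ)/def2-SVP moves the barrier, counted from the separated molecules, by 0.4 kcal/mol: the two values count as about the same. In the second, in electronic energy in the gas phase, the change from B3LYP-D3(BJ)/def2-SVP to PBE0-D3(BJ)/def2-SVP//B3LYP-D3(BJ)/def2-SVP moves the barrier, counted from the separated molecules, by 0.3 kcal/mol: the two values count as about the same. In the third, in electronic energy in the gas phase, the change from B3LYP-D3(BJ)/def2-SVP to PBE0-D3(BJ)/def2-TZVP//B3LYP-D3(BJ)/def2-SVP raises the barrier, counted from the separated molecules, by 4.2 kcal/mol.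

The step leads on to the ring. The step has a -17.0 kcal/mol reaction energy between the minima at the two ends of the path, in electronic energy at B3LYP-D3(BJ)/def2-SVP in the gas phase. The calculation also shows a -20.1 kcal/mol reaction energy between the minima at the two ends of the path, in electronic energy at ωB97M-V/def2-TZVP//B3LYP-D3(BJ)/def2-SVP in the gas phase.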